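In `c1ccc(CC[C:1]#[CH:2])cc1.C[B:5](C)[Cl:9]>>C[B:5](C)/[C:1](CCc1ccccc1)=[CH:2]\[Cl:9]`, the alkyne carbon C2 carries a single hydrogen, and C1 carries a two-carbon chain that ends in a phenyl ring. On the other partner, B5 holds two methyl groups and Cl9. Reading across the arrow, C1-B5 forms, C2-Cl9 forms and B5-Cl9 breaks, so two bonds form and one breaks. C1 and C2 are joined by a triple bond on the left and by a double bond on the right. The phenyl ring and the two methyl groups are drawn alike on both sides. As drawn, from left to right, this step is a haloboration of an alkyne, boron and the halogen adding to one side over four centres.

The saddle point and the minima on both sides were optimised at B3LYP-D3(BJ)/def2-SVP in the gas phase, and every other level named here is a single point on those structures. How high is the barrier at each level? How far does that number differ from one level to another? For the energies, the setting, unless another is named: electronic energy, B3LYP-D3(BJ)/def2-SVP, the gas phase, with a barrier measured from the separated molecules.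

The optimisation's own level gives a 15.9 kcal/mol barrier at B3LYP-D3(BJ)/def2-SVP in the gas phase, in electronic energy, above the separated molecules. The opening single point yields a 19.4 kcal/mol barrier at B3LYP-D3(BJ)/def2-TZVP//B3LYP-D3(BJ)/def2-SVP in the gas phase, in electronic energy, above the separated molecules. The next one brings a 17.8 kcal/mol barrier at M06-2X/6-31G(d)//B3LYP-D3(BJ)/def2-SVP in the gas phase, in electronic energy, above the separated molecules. A further single point on these structures yields a 20.0 kcal/mol barrier at M06-2X/6-311+G(d,p)//B3LYP-D3(BJ)/def2-SVP in the gas phase, in electronic energy, above the separated molecules. Then comes a 21.2 kcal/mol barrier at M06-2X/def2-TZVP//B3LYP-D3(BJ)/def2-SVP in the gas phase, in electronic energy, above the separated molecules. The series closes with a 20.2 kcal/mol barrier at ωB97X-D/def2-TZVP//B3LYP-D3(BJ)/def2-SVP in the gas phase, in electronic energy, above the separated molecules.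

What separates the product from the reactants at these levels? The calculation starts from a -15.4 kcal/mol reaction energy at B3LYP-D3(BJ)/def2-SVP in the gas phase, in electronic energy, between the separate, relaxed molecules of the two sides. The opening single point yields a -12.1 kcal/mol reaction energy at B3LYP-D3(BJ)/def2-TZVP//B3LYP-D3(BJ)/def2-SVP in the gas phase, in electronic energy, between the separate, relaxed molecules of the two sides. The next one brings a -15.4 kcal/mol reaction energy at M06-2X/6-31G(d)//B3LYP-D3(BJ)/def2-SVP in the gas phase, in electronic energy, between the separate, relaxed molecules of the two sides. A further single point yields a -11.5 kcal/mol reaction energy at M06-2X/6-311+G(d,p)//B3LYP-D3(BJ)/def2-SVP in the gas phase, in electronic energy, between the separate, relaxed molecules of the two sides. Then comes a -11.1 kcal/mol reaction energy at M06-2X/def2-TZVP//B3LYP-D3(BJ)/def2-SVP in the gas phase, in electronic energy, between the separate, relaxed molecules of the two sides. The series closes with a -13.9 kcal/mol reaction energy at ωB97X-D/def2-TZVP//B3LYP-D3(BJ)/def2-SVP in the gas phase, in electronic energy, between the separate, relaxed molecules of the two sides.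

How large is each shift of the barrier against the optimisation's own level? The single points are taken in the same order. To begin, with B3LYP-D3(BJ)/def2-SVP as the reference, B3LYP-D3(BJ)/def2-TZVP//B3LYP-D3(BJ)/def2-SVP gives a barrier, counted from the separated molecules, that is 3.5 kcal/mol higher, in electronic energy in the gas phase. Next, with B3LYP-D3(BJ)/def2-SVP as the reference, M06-2X/6-31G(d)//B3LYP-D3(BJ)/def2-SVP gives a barrier, counted from the separated molecules, that is 1.9 kcal/mol higher, in electronic energy in the gas phase. For the following single point, with B3LYP-D3(BJ)/def2-SVP as the reference, M06-2X/6-311+G(d,p)//B3LYP-D3(BJ)/def2-SVP gives a barrier, counted from the separated molecules, that is 4.1 kcal/mol higher, in electronic energy in the gas phase. Then, with B3LYP-D3(BJ)/def2-SVP as the reference, M06-2X/def2-TZVP//B3LYP-D3(BJ)/def2-SVP gives a barrier, counted from the separated molecules, that is 5.3 kcal/mol higher, in electronic energy in the gas phase. Finally, with B3LYP-D3(BJ)/def2-SVP as the reference, ωB97X-D/def2-TZVP//B3LYP-D3(BJ)/def2-SVP gives a barrier, counted from the separated molecules, that is 4.3 kcal/mol higher, in electronic energy in the gas phase.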